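`[H]/N=[C:1]1\[CH-:9][CH2:3][N+:8]1(N)N`

The bonds to be made and broken here are those among N8, C3, C9 and C1 in the reaction `[H]/N=[C:1]1\[CH-:9][CH2:3][N+:8]1(N)N>>[H]/N=[C:1](\[CH:9]=[CH2:3])[N:8](N)N`. What changes in this step is this: a carbon-nitrogen bond breaks and a carbon-carbon single bond becomes a double bond; the class of this step holds steps that start from one molecule, taken from a public data set and computed anew, that share one pattern of such changes with it. Membership goes by the changing bonds and by which of them share an atom, not by what else the molecule bears; the largest member has 10 non-hydrogen atoms. The bond that breaks is N8-C3, and C9-C3 rises to a double bond. The reactant is a neutral molecule carrying two formal charges: it is a four-membered ring of C1, C9, C3 and N8, with N8 positive and C9 negative. N8 is a ring nitrogen with four bonds: one to C1, one to C3, and one to each of two amino groups. C1 is the ring carbon between N8 and C9, and outside the ring it carries a double bond to a nitrogen that bears one hydrogen. C9 bears one hydrogen and the negative charge, and C3 is a methylene carbon lying between C9 and N8. At the saddle point the reacting atoms form a ring of four atoms. The product is an open chain with no formal charge. C3 is now a methylene end, doubly bonded to C9, and C1 now carries a vinyl group made of C9 and C3. N8, with its two amino groups, is a neutral nitrogen bonded to C1 alone among the reacting atoms. Measured from the minimum at the reactant end of the path, the two barriers share one level, B3LYP-D3(BJ)/def2-SVP, which also gave geometries and harmonic frequencies; the gas counts as ideal, 1 atm, 298.15 K; in this class one molecule passes through the saddle point. From electronic to Gibbs free energy a barrier adds three changes: zero-point energy, thermal enthalpy, and entropy times minus the temperature. This step's barrier: 13.7 kcal/mol in electronic energy, 12.6 kcal/mol in free energy; the correction is -1.1 kcal/mol. The class is counted over 74 steps: their median correction is -1.0 kcal/mol, and four in five of them fall between -1.6 kcal/mol and -0.5 kcal/mol; the step told here lies inside that range. To estimate a further step of this class, take 1.0 kcal/mol off its electronic barrier and expect to be within 0.6 kcal/mol, as for at least four in five counted steps. Here: 12.7 kcal/mol with the median correction, 12.6 kcal/mol by the calculation: 0.1 kcal/mol apart, inside the margin.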